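`C[C:6]#[N+:8][CH2-:9].CCC/[CH:3]=[CH:2]/C>>CCC[C@@H:3]1[C:6](C)=[N:8][CH2:9][C@H:2]1C`

`C[C:6]#[N+:8][CH2-:9].C/[CH:2]=[CH:3]/CC#N>>C[C:6]1=[N:8][CH2:9][C@@H:2](C)[C@@H:3]1CC#N`

Read from left to right, both reactions drawn here are of one class: each is a 1,3-dipolar cycloaddition of a nitrile ylide to an alkene.

A single group separates the two structures: C3 of the alkene bears a propyl chain in the propyl member and a cyanomethyl group, a methylene carrying a cyano group, in the cyanomethyl member. Each alkene has a methyl group on C2, and the two substituents are drawn trans across the C3-C2 double bond. The nitrile ylide is the same molecule in both reactions: a chain of C6, N8 and C9 with a carbon-nitrogen triple bond, in which C6 bears a methyl group, N8 carries the positive formal charge and the methylene end C9 the negative one. In both reactions two bonds form, C6-C3 and C9-C2, and no bond breaks; C3-C2 drops to a single bond. The varied group therefore sits directly on an atom that gains a bond. Each product is a five-membered ring of C6, N8, C9, C2 and C3 that holds a carbon-nitrogen double bond, the former triple bond, and C2 and C3 are stereocentres as drawn.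

For either member a barrier is the height above the separated molecules; a gap is called only where it is larger than 1.0 kcal/mol; the geometries come from the gas phase for both media; all barriers here are electronic energies from one level, B3LYP-D3(BJ)/def2-SVP.

For the propyl member the barrier in the gas phase is 6.1 kcal/mol, for the cyanomethyl member it is 3.0 kcal/mol; the cyanomethyl member's is the lower by 3.1 kcal/mol.

The propyl member's barrier stands at 7.9 kcal/mol and the cyanomethyl member's at 5.3 kcal/mol in a conductor-like polarizable continuum model of acetonitrile; between the two lies a gap of 2.6 kcal/mol, the cyanomethyl member being the lower.

Between the gas phase and the conductor-like model of acetonitrile the two barriers move by +1.8 kcal/mol (the propyl member) and +2.3 kcal/mol (the cyanomethyl member); the gap between the two, counted as the cyanomethyl member's barrier less the propyl member's, changes from -3.1 kcal/mol to -2.6 kcal/mol, by 0.5 kcal/mol.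

With 128 pairs of 130 reactions of this class counted, by size, the median move is 2.0 kcal/mol for a barrier and 0.5 kcal/mol for a gap, and eight gaps of ten move by 1.0 kcal/mol or less; the order that is called in the gas phase, in 94 pairs, stands in the conductor-like model of acetonitrile in 87, is turned round in none and is too close to call in 7; this pair is among those counted.

When a further pair of the class is taken up, the gap in the conductor-like model of acetonitrile is usually found within 1.0 kcal/mol of the gap in the gas phase; against a gap's 0.5 kcal/mol, a barrier's own median move is 2.0 kcal/mol: twice as much or more; the 1.0 kcal/mol comes from the spread of the gaps' moves and says nothing of the error of the continuum model.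

Here the gap moves by 0.5 kcal/mol, which is within the allowance of 1.0 kcal/mol; the order of the two holds, with the cyanomethyl member the lower in the gas phase as in the conductor-like model of acetonitrile.

How often such an estimate holds was counted on some computed cases of the class; for further cases it may hold less often.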